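`C[N+:1](=[CH2:2])[N-:3]C(=O)C(F)(F)F.C[CH:6]=[CH2:7]>>C[N:1]1[CH2:2][C@@H:6](C)[CH2:7][N:3]1C(=O)C(F)(F)F`

`C[N+:1](=[CH2:2])[N-:3]C(=O)C(F)(F)F.N#CC[CH:6]=[CH2:7]>>C[N:1]1[CH2:2][C@@H:6](CC#N)[CH2:7][N:3]1C(=O)C(F)(F)F`

As drawn, from left to right, either reaction is a 1,3-dipolar cycloaddition of an azomethine imine to an alkene.

The single change between the two structures is the group on C6: the methyl member has a methyl group there, the cyanomethyl member a cyanomethyl group, whose methylene is bonded to C6 and carries the cyano group one atom away from it. C6 is a reacting atom, one of the two alkene carbons, and it takes a new bond in both members. The alkene partner is propene in the methyl member and allyl cyanide in the cyanomethyl member; in each, C6 is double-bonded to the methylene end C7. The other partner is the same molecule in both. It is an azomethine imine, a three-atom chain C2, N1, N3: C2 is a methylene end double-bonded to N1, N1 carries a methyl group and a formal positive charge, and N3 carries a formal negative charge and a trifluoroacetyl group.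

The bonds are the same in both members. C2-C6 forms and N3-C7 forms. C2-N1 drops to a single bond and C6-C7 drops to a single bond. No atom leaves. Each product is a neutral five-membered ring of N1, C2, C6, C7 and N3, with N1 and N3 bonded to each other. N1 keeps its methyl group, N3 keeps its trifluoroacetyl group, and C6, now a stereocentre, bears the methyl group in one product and the cyanomethyl group in the other.

The geometries come from the gas phase for both media; a barrier means, for both members, the height above the separated molecules; the barriers are given in electronic energy, all of them at B3LYP-D3(BJ)/def2-SVP; which barrier is the lower is said only for gaps over 1.0 kcal/mol.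

In the gas phase the calculation gives 6.6 kcal/mol for the methyl member and 4.3 kcal/mol for the cyanomethyl member; the cyanomethyl member's is the lower by 2.3 kcal/mol.

The methyl member comes to a barrier of 9.2 kcal/mol in a conductor-like polarizable continuum model of acetonitrile, the cyanomethyl member to one of 8.5 kcal/mol; at 0.7 kcal/mol apart the two are too close to call.

From the gas phase to the conductor-like model of acetonitrile the methyl member's barrier moves by +2.6 kcal/mol and the cyanomethyl member's by +4.2 kcal/mol; with its sign, as the cyanomethyl member's barrier less the methyl member's, the gap reads -2.3 kcal/mol and then -0.7 kcal/mol: a move of 1.6 kcal/mol.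

With 105 pairs of 134 reactions of this class counted, a single barrier moves by a median of 4.1 kcal/mol, the gap of a pair by a median of 0.8 kcal/mol, signs left aside; eight of ten gaps stay within 1.4 kcal/mol; where the gap is called in the gas phase, in 79 pairs, the order holds in the conductor-like model of acetonitrile in 64, turns in none and is too close to call in 15; this pair is one of those counted.

Where a further pair of the class comes in, carry the gap over from the gas phase to the conductor-like model of acetonitrile unchanged and allow 1.4 kcal/mol, which covers eight cases of ten; against a gap's 0.8 kcal/mol, a barrier's own median move is 4.1 kcal/mol: twice as much or more; how true the continuum model is lies outside these numbers.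

Worked on this pair: a move of 1.6 kcal/mol, beyond the allowance of 1.4 kcal/mol; the pair's order, called in the gas phase, comes too close to call in the conductor-like model of acetonitrile.

How often such an estimate holds was counted on some computed cases of the class; for further cases it may hold less often.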